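Let us put the step on the board: `C1N(CCN(C1)C)c1[c:7]c(c(Nc2n[nH]c3c2cc(O[C@H](C)c2c(cncc2Cl)Cl)cc3)c(c1)F)N(C[CH:5]=[CH2:8])C(C=C)=O>>c1cc2c(c(n[nH]2)Nc2c3N(C(=O)C=C)C[CH:5][CH2:8][c:7]3c(N3CCN(CC3)C)cc2F)cc1O[C@@H](c1c(cncc1Cl)Cl)C`.

We begin with the neighbours. C7 is a carbon of the benzene ring, drawn with an unpaired electron. On one side of it stands the ring carbon that bears the piperazine ring; on the other stands the ring carbon that bears the amide nitrogen. That nitrogen carries an acryloyl group and the allyl group, whose alkene carbons are C5 and C8. C8 is the terminal methylene, and C5 is the inner carbon, bonded to the methylene on the nitrogen.

In kind, the step is a closure of a six-membered ring by an aryl radical on an allyl group.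

Now the bookkeeping. C8-C7 is the new bond, and C8-C5 becomes a single bond. Nothing breaks as drawn. In the product, the unpaired electron stands on C5.

For the double bond as drawn, we note C8-C5 at 1.32 Å at the path's reactant end. What do we see at the saddle point: how long is C8-C7, and how long is C8-C5? The optimised structure in question has a C8-C7 distance of 2.29 Å at the saddle point, with a C8-C5 distance of 1.35 Å at the transition state. The closed ring carries a C8-C7 separation of 1.52 Å at the end of the path and a C8-C5 distance of 1.49 Å at the product end.

Now we can turn to the energies. One note for them: energies are gas-phase free energy (298 K and 1 atm, Grimme's treatment of low modes), counted from the reactant-side minimum. Behind both energies and geometries stands OrbMol v2 (a neural network potential).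

How high is the climb for this closure? We find a barrier of 9.0 kcal/mol. And where does the step finish? The calculation places it at a reaction energy of -29.4 kcal/mol, from start to end of the path. One initial conformer lies behind the barrier. The potential approximates ωB97M-V with def2-TZVPD.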